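Let us start with what sits around the reacting atoms in `CCOc1cccc[n:6]1.C1CC1[CH2:7][Cl:9]>>CCOc1cccc[n+:6]1[CH2:7]C1CC1.[Cl-:9]`. The ring nitrogen N6 has an ethoxy group on the ring carbon right next to it. C7 is a methylene carbon that bears Cl9, and it also bears a cyclopropyl ring. Two bonds are at stake: N6-C7 forms and C7-Cl9 breaks. On the right of the arrow, N6 carries a formal positive charge and Cl9 stands alone as chloride. As drawn, from left to right, this step is a Menshutkin-type alkylation of an azine at nitrogen by an alkyl halide.

What would we guess from these drawings alone? The forecaster pictured N6 attacking C7 from the side opposite Cl9. It reasoned that the ethoxy group next to N6 would get in the way of that attack. The forecaster judged N6 a weakened nucleophile and chloride only a moderate leaving group. It concluded that the barrier should sit somewhat above the usual one for a good nucleophile on a primary chloride. The forecaster reasoned that charge would separate along the path and that the step should run uphill. It inferred that the transition state should be late. With such a poor nucleophile, the forecaster expected C7-Cl9 to change ahead of N6-C7, and it pictured a path in one stage with no intermediate.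

Now we turn to the calculation, and we fix one convention before we write any energy on the board: energies are given in electronic energy at B3LYP-D3(BJ)/ma-def2-SVP (with p functions on hydrogen) in a conductor-like polarizable continuum model of acetonitrile, unless something else is named, and a barrier is counted from the complex of the two partners; the geometries were optimised in that medium too. Bond orders are Wiberg bond orders in the IAO basis and charges are IAO charges.

Look at the distances from C7 to N6 and to Cl9: at 24% of the stretch of the path in which the bonds change the electronic energy at B3LYP-D3(BJ)/ma-def2-SVP (with p functions on hydrogen) in a conductor-like polarizable continuum model of acetonitrile is 13.3 kcal/mol above the complex of the two partners, with N6-C7 at 2.54 Å (bond order 0.09), C7-Cl9 at 2.23 Å (0.62).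

Where does the transition state lie? The transition state lies at 42% of the stretch of the path in which the bonds change. As for its position by the bonds, the blind forecast that the transition state would be late does not hold: the two forming and breaking bonds have made 41% of their change in bond order at the transition state, on average: by that measure (under 40% early, over 60% late) it is central; where it lies on the way, in per cent of the stretch, is another measure.

For the height of that saddle point the calculation offers a barrier in electronic energy above the complex of the two partners at ωB97M-V/def2-TZVP//B3LYP-D3(BJ)/ma-def2-SVP (with p functions on hydrogen) in a conductor-like polarizable continuum model of acetonitrile that comes to 23.0 kcal/mol. Next to it stands a barrier in electronic energy above the complex of the two partners at B3LYP-D3(BJ)/ma-def2-SVP (with p functions on hydrogen) in a conductor-like polarizable continuum model of acetonitrile that comes to 15.4 kcal/mol. The blind forecast of 25.0 kcal/mol for the barrier in electronic energy above the complex of the two partners at B3LYP-D3(BJ)/ma-def2-SVP (with p functions on hydrogen) in a conductor-like polarizable continuum model of acetonitrile lies 9.6 kcal/mol over the calculated value.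

Which of the two bonds moves sooner? The blind forecast that C7-Cl9 would change before N6-C7 along the path holds: along the path C7-Cl9 changes before N6-C7. We can put marks on the path for each of them: C7-Cl9 reaches half of its change at 36% of the stretch of the path in which the bonds change, and N6-C7 reaches half of its change at 64% of that stretch. The shape of the path: the blind forecast that the path would run in one stage holds: along the path the bonds change in one stage.

Back to C7, N6 and Cl9: at 76% of the stretch of the path in which the bonds change the electronic energy at B3LYP-D3(BJ)/ma-def2-SVP (with p functions on hydrogen) in a conductor-like polarizable continuum model of acetonitrile is 7.5 kcal/mol above the complex of the two partners, with N6-C7 at 1.93 Å (bond order 0.61), C7-Cl9 at 2.85 Å (0.08).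

At 76% of that stretch the path is not yet at its end: the energy there lies 27.4 kcal/mol above the minimum at the product end of the path. The calculation gives a reaction energy of -19.9 kcal/mol in electronic energy between the minima at the two ends of the path at B3LYP-D3(BJ)/ma-def2-SVP (with p functions on hydrogen) in a conductor-like polarizable continuum model of acetonitrile. The blind forecast that the step would run uphill does not hold at this level: between these minima it runs downhill. On the same geometries the more reliable ωB97M-V/def2-TZVP gives this step a reaction energy of -12.5 kcal/mol.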